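Two groups on the drawn structures frame this case. In the azide `Cc1ccc([N:4]=[N+:5]=[N-:8])cc1`, N4 carries a benzene ring that bears a methyl group, N5 is the central nitrogen with its formal positive charge, and N8 is the bare terminal nitrogen with its formal negative charge. In the alkene `C/[CH:1]=[CH:9]\[N+](=O)[O-]`, C1 bears a methyl group and C9 bears the nitro group, the two groups being drawn cis across the double bond. Each end of the azide can meet either end of the alkene.

That gives a fork with two outcomes. One path joins N4 to C9 and N8 to C1, which places the nitro-bearing carbon at the substituted nitrogen: `Cc1ccc([N:4]=[N+:5]=[N-:8])cc1.C/[CH:1]=[CH:9]\[N+](=O)[O-]>>Cc1ccc([N:4]2[N:5]=[N:8][C@H:1](C)[C@@H:9]2[N+](=O)[O-])cc1`. The other path joins N4 to C1 and N8 to C9, which places the nitro-bearing carbon at the terminal nitrogen: `Cc1ccc([N:4]=[N+:5]=[N-:8])cc1.C/[CH:1]=[CH:9]\[N+](=O)[O-]>>Cc1ccc([N:4]2[N:5]=[N:8][C@H:9]([N+](=O)[O-])[C@@H:1]2C)cc1`. Each path forms two bonds and closes a five-membered ring of N4, N5, N8, C1 and C9. In each, the bond between C1 and C9 drops to a single bond, as does the bond between N4 and N5.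

The forecaster reasoned that the nitro group would make donation from the azide's filled orbital into the alkene's empty orbital govern the approach. It mistakenly reasoned that this filled orbital would be concentrated on N8, taking that atom for the more nucleophilic end, which in an azide is the substituted nitrogen, N4. It expected the empty orbital to be concentrated on C1, the carbon remote from the nitro group. On that reasoning, matching these ends should pair N8 with C1 and N4 with C9. The forecaster judged that the nitro group beside the aryl-bearing nitrogen would exact a penalty, and that this penalty would only partly offset the polarisation. The forecaster expected that the path with the nitro-bearing carbon at the substituted nitrogen would have the lower barrier, and it guessed the size of the gap from that balance.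

Unless the sentence names something else, read every energy as electronic energy at ωB97M-V/def2-TZVP on geometries from B3LYP-D3(BJ)/def2-SVP in the gas phase and every barrier as measured from the separated molecules. The blind forecast that the nitro-bearing carbon at substituted nitrogen path would have the lower barrier does not hold: the barrier in electronic energy above the separated molecules at ωB97M-V/def2-TZVP//B3LYP-D3(BJ)/def2-SVP in the gas phase on the nitro-bearing carbon at substituted nitrogen path, 18.1 kcal/mol, is higher than that on the nitro-bearing carbon at terminal nitrogen path, 16.9 kcal/mol. On the size of the gap, the blind forecast of 3.0 kcal/mol for the gap by which the nitro-bearing carbon at substituted nitrogen path would lie below the other, both barriers taken in electronic energy above the separated molecules at ωB97M-V/def2-TZVP//B3LYP-D3(BJ)/def2-SVP in the gas phase, came out 4.2 kcal/mol too large.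

The geometry of each saddle point comes next. Bond orders are Wiberg bond orders in the IAO basis, at B3LYP-D3(BJ)/def2-SVP. On the path that joins N4 to C9, the ring of five reacting atoms shows 2.17 Å for N4-C9 and 1.98 Å for N8-C1 at the transition state of the nitro-bearing carbon at substituted nitrogen path. In terms of bond order, N8-C1 stands at 46% of its change in bond order, and N4-C9 stands at 30% of its change in bond order. For these two bonds, at the transition state of the nitro-bearing carbon at substituted nitrogen path, N8-C1 is further along than N4-C9.

The path that joins N4 to C1 has its own pair of distances, 2.09 Å for N4-C1 and 2.13 Å for N8-C9 at the transition state of the nitro-bearing carbon at terminal nitrogen path. Its progress in bond order reads differently, as N4-C1 stands at 39% of its change in bond order, and N8-C9 stands at 35% of its change in bond order. Here the two new bonds compare as follows in the calculation: at the transition state of the nitro-bearing carbon at terminal nitrogen path, N4-C1 and N8-C9 are about equally far along. As for the position of these saddle points along the path, the transition state is early in both paths.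

Between the two saddle points, the barrier in electronic energy above the separated molecules at ωB97M-V/def2-TZVP//B3LYP-D3(BJ)/def2-SVP in the gas phase of the nitro-bearing carbon at substituted nitrogen path lies 1.2 kcal/mol above that of the nitro-bearing carbon at terminal nitrogen path. The nitro-bearing carbon at terminal nitrogen path is favoured over the nitro-bearing carbon at substituted nitrogen path, of the paths computed.

The two products can be set side by side as well, and the reaction energy in electronic energy between the separate, relaxed molecules of the two sides at ωB97M-V/def2-TZVP//B3LYP-D3(BJ)/def2-SVP in the gas phase on the nitro-bearing carbon at terminal nitrogen path, -28.7 kcal/mol, is higher than that on the nitro-bearing carbon at substituted nitrogen path, -33.8 kcal/mol. A second pair of barriers stands beside these, and the barrier in electronic energy above the separated molecules at B3LYP-D3(BJ)/def2-SVP in the gas phase on the nitro-bearing carbon at terminal nitrogen path, 11.7 kcal/mol, and that on the nitro-bearing carbon at substituted nitrogen path, 11.7 kcal/mol, are about the same.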